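Look at what is drawn, class: `FC(F)[CH2:5][OH:3].COC[CH:7]=[O:1]>>FC(F)[CH:5]=[O:3].COC[CH2:7][OH:1]`. What sits on the reacting atoms? On the left, C5 carries O3 with its hydrogen H3, and it carries H5 as well. Next to C5 stands a difluoromethyl group. C7 is the carbon of an aldehyde group, double-bonded to O1, and next to C7 stands a methylene group with a methoxy group on it.

What has to change? Read across the arrow. H5-C7 forms and H3-O1 forms, while H5-C5 breaks and O3-H3 breaks. C5-O3 rises to a double bond, and C7-O1 drops to a single bond. So the alcohol on the left becomes an aldehyde on the right, and the aldehyde on the left becomes an alcohol.

As drawn, from left to right, this step is an uncatalysed transfer of two hydrogens from an alcohol to a carbonyl group.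

The saddle point and the minima on both sides were optimised at B3LYP-D3(BJ)/def2-SVP, in gas phase. That is the geometry's own level, and every other level you meet here is a single point on those geometries. So what do you want to ask? How high is the barrier at the geometry's own level, what does each other level give, and how far apart do the numbers stand?

Energies are given in electronic energy at B3LYP-D3(BJ)/def2-SVP in the gas phase and a barrier is counted from the separated molecules, unless something else is named. For the geometry's own level, the calculation gives a 22.0 kcal/mol barrier at B3LYP-D3(BJ)/def2-SVP in the gas phase, in electronic energy, above the separated molecules. And the step as a whole? It comes with a reaction energy of 4.4 kcal/mol at B3LYP-D3(BJ)/def2-SVP in the gas phase, in electronic energy, between the separate, relaxed molecules of the two sides.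

Now change the basis set alone. What do you get at B3LYP-D3(BJ)/6-31G(d)? On those geometries, the answer is a 25.2 kcal/mol barrier at B3LYP-D3(BJ)/6-31G(d)//B3LYP-D3(BJ)/def2-SVP in the gas phase, in electronic energy, above the separated molecules. In electronic energy in the gas phase, the change from B3LYP-D3(BJ)/def2-SVP to B3LYP-D3(BJ)/6-31G(d)//B3LYP-D3(BJ)/def2-SVP raises the barrier, counted from the separated molecules, by 3.2 kcal/mol. For the step as a whole, you read a reaction energy of 4.2 kcal/mol at B3LYP-D3(BJ)/6-31G(d)//B3LYP-D3(BJ)/def2-SVP in the gas phase, in electronic energy, between the separate, relaxed molecules of the two sides.

Next, go back to the basis set of the geometry's own level and change the functional. That brings you to ωB97X-D/def2-SVP. Here you find a 25.5 kcal/mol barrier at ωB97X-D/def2-SVP//B3LYP-D3(BJ)/def2-SVP in the gas phase, in electronic energy, above the separated molecules. In electronic energy in the gas phase, the change from B3LYP-D3(BJ)/def2-SVP to ωB97X-D/def2-SVP//B3LYP-D3(BJ)/def2-SVP raises the barrier, counted from the separated molecules, by 3.5 kcal/mol. The step as a whole comes with a reaction energy of 4.3 kcal/mol at ωB97X-D/def2-SVP//B3LYP-D3(BJ)/def2-SVP in the gas phase, in electronic energy, between the separate, relaxed molecules of the two sides.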